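The bonds to be made and broken carry their atom labels in the reaction as drawn: `C[N+:3](C)([CH2:5][CH3:8])[CH-:9][c:1]1ncco1>>[CH2:8]=[CH2:5].C[N:3](C)[CH2:9][c:1]1ncco1`. As drawn, from left to right, this step is an alpha',beta elimination of a free ammonium ylide over five centres, the ylide carbon taking the beta hydrogen, giving an alkene and a tertiary amine. H8-C9 forms; H8-C8 and C5-N3 break. The starting ylide, `[CH3:8][CH2:5][N+:3](C)(C)[CH-:9][c:1]1ncco1`, has a formal plus charge on N3 and a formal minus charge on the neighbouring C9. N3 carries four carbons: two methyl groups, C5 of the ethyl group, and C9. C8 is the methyl end of that ethyl group, and it holds H8 along with two further hydrogens. C9 bears one hydrogen and is joined to C1, a carbon of a five-membered oxazole ring; C1 stands between the ring nitrogen and the ring oxygen. H8 passes from C8 to C9. C5 and C8 leave as ethene, `[CH2:8]=[CH2:5]`. C8-C5 rises to a double bond. N3 ends up in the neutral tertiary amine `C[N:3](C)[CH2:9][c:1]1ncco1`, and C9 is a methylene group between N3 and C1 there. Both formal charges are gone. Nothing was optimised in a solvent model: the gas-phase geometries are kept, and the energy in such a model is computed on them as they are; the zero of every barrier is the reactant at its lowest located minimum; all barriers rest on electronic energies from B3LYP-D3(BJ)/def2-SVP. From a conductor-like polarizable continuum model of acetonitrile to the SMD (solvation model based on density) continuum model of acetonitrile this step's barrier goes from 22.2 kcal/mol to 23.2 kcal/mol; that makes a shift of +1.0 kcal/mol. With 35 steps of this class counted, the median shift of the barrier is +1.5 kcal/mol; eight of ten lie between +1.0 kcal/mol and +1.7 kcal/mol; this step belongs to those counted and lies at the lower edge of that span. Should a further step of the class come up, its barrier in the conductor-like model of acetonitrile plus 1.5 kcal/mol stands for the one in the SMD model of acetonitrile, in most cases within 0.5 kcal/mol, the span's greatest distance from the median; the margin tells how well the one model's barrier can stand in for the other's, nothing on either model's accuracy. Worked through for this step, 22.2 kcal/mol plus 1.5 kcal/mol equals 23.7 kcal/mol; computed in the SMD model of acetonitrile, the barrier is 23.2 kcal/mol, and that leaves 0.5 kcal/mol, inside the margin; had nothing been added, 1.0 kcal/mol would lie between the two.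

How often such an estimate holds was counted on some computed cases of the class; for further cases it may hold less often.

On the same geometries the more reliable ωB97M-V/def2-TZVP puts this step's gas-phase barrier 9.6 kcal/mol higher than B3LYP-D3(BJ)/def2-SVP does.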